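The fluoro member: `F[C:9](=[CH2:6])/[CH:3]=[CH:11]\[CH:1]=[CH:2]/[CH3:5]>>F/[C:9]([CH3:6])=[CH:3]/[CH:11]=[CH:1]\[CH:2]=[CH2:5]`

The trimethylsilyl member: `C[Si](C)(C)[C:9](=[CH2:6])/[CH:3]=[CH:11]\[CH:1]=[CH:2]/[CH3:5]>>C[Si](C)(C)/[C:9]([CH3:6])=[CH:3]/[CH:11]=[CH:1]\[CH:2]=[CH2:5]`

Each of the two reactions drawn here, read from left to right, is a [1,7]-sigmatropic hydrogen shift.

Same in both: an open chain of seven carbons, running C6, C9, C3, C11, C1, C2, C5, with three conjugated double bonds at C9-C6, C11-C3 and C2-C1. C6 is a methylene end, and C5 is a methyl end that holds H5. Both molecules are neutral, and neither reactant nor product has a ring. One bond forms, H5-C6, and one breaks, H5-C5, so H5 passes from one end of the chain to the other. Along the chain, C5-C2, C1-C11 and C3-C9 each rises to a double bond, while C2-C1, C11-C3 and C9-C6 each drops to a single bond.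

The one change is the group on C9: the fluoro member has a fluorine atom there, and the trimethylsilyl member has a silicon atom with three methyl groups. C9 is part of neither H5-C6 nor H5-C5. It is bonded directly to C6, the carbon that receives H5, and lies five bonds along the chain from C5. Each product is again an open-chain triene, with C5 as the methylene end and C6 as a methyl group on C9, which still bears its fluoro or trimethylsilyl group.

No lower barrier is named where the two lie within 1.0 kcal/mol; a barrier means, for both members, the height above the reactant at its lowest located minimum; the barriers are given in electronic energy, in the gas phase; one set of geometries, from B3LYP-D3(BJ)/def2-SVP, serves both levels.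

The barriers at B3LYP/def2-SVP are 24.6 kcal/mol for the fluoro member and 21.8 kcal/mol for the trimethylsilyl member, a gap of 2.8 kcal/mol with the trimethylsilyl member as the lower.

At B3LYP-D3(BJ)/def2-SVP one finds a barrier of 21.9 kcal/mol for the fluoro member and of 19.5 kcal/mol for the trimethylsilyl member; the trimethylsilyl member's is the lower by 2.4 kcal/mol.

The fluoro member's barrier moves by -2.7 kcal/mol from B3LYP/def2-SVP to B3LYP-D3(BJ)/def2-SVP, the trimethylsilyl member's by -2.3 kcal/mol; with its sign, as the trimethylsilyl member's barrier less the fluoro member's, the gap reads -2.8 kcal/mol and then -2.4 kcal/mol: a move of 0.4 kcal/mol.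

Taking the counted pairs of the class together, 164 pairs of 66 reactions, barriers move by 2.3 kcal/mol in the median, gaps by 0.3 kcal/mol, each taken without its sign; in eight of ten pairs the gap moves by 0.5 kcal/mol at most; the order that is called at B3LYP/def2-SVP, in 94 pairs, stands at B3LYP-D3(BJ)/def2-SVP in 88, is turned round in 1 and is too close to call in 5; this pair is among those counted.

Turning to a further pair of the class, the gap at B3LYP/def2-SVP stands for the gap at B3LYP-D3(BJ)/def2-SVP, give or take 0.5 kcal/mol in eight cases of ten; a single barrier is another matter: its median move, 2.3 kcal/mol, is at least twice the gap's, 0.3 kcal/mol; the 0.5 kcal/mol comes from the spread of the gaps' moves and says nothing of the error of either level.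

With 0.4 kcal/mol, the move of this pair's gap lies within the allowance of 0.5 kcal/mol; and the order stands: the lower barrier is the trimethylsilyl member's at B3LYP/def2-SVP and at B3LYP-D3(BJ)/def2-SVP.

How often such an estimate holds was counted on some computed cases of the class; for further cases it may hold less often.

On the same geometries the more reliable ωB97M-V/def2-TZVP gives barriers of 27.0 kcal/mol for the fluoro member and 26.8 kcal/mol for the trimethylsilyl member. By those values the two barriers are too close to rank.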